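The ring compound is a four-membered ring of one nitrogen and three carbons: a carbonyl carbon flanked by two carbons that each bear two methyl groups, both joined to the nitrogen. Its partner is dihydrogen.

`CC1(C)N[C:3](C)(C)[C:7]1=O.[H][H]>>CC(C)(N[CH:3](C)C)[CH:7]=O`

The ring opens to a chain with an aldehyde group at one end and an isopropyl group on nitrogen. C3-C7 and Ha-Hb break; C3-Ha and C7-Hb form. In the calculation, the reactant end of the path is one complex in which the two partners lie side by side.

Bond by bond, the Wiberg order (IAO basis, at B3LYP-D3(BJ)/def2-SVP) at the reactant end of the path, then at the transition state, then at the product end: C3-Ha 0.00, 0.17, 0.92; C7-Hb 0.00, 0.31, 0.90; Ha-Hb 0.99, 0.30, 0.00; C3-C7 0.92, 0.38, 0.00.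

Ha-Hb is the bond of dihydrogen, and C3-Ha joins one of its atoms to the dimethyl-bearing ring carbon that ends up in the isopropyl group. For these two bonds the computed orders show that at the transition state Ha-Hb, which breaks, has gone through 69% of its change in bond order, the most among the bonds that form or break, and C3-Ha, which forms, through 18%, the least.

A synchronicity of 1 would mean that the bonds that form or break (C3-Ha, C7-Hb, Ha-Hb and C3-C7) have all gone through the same share of their change in bond order at the transition state; it is 0.72.

Atom by atom, the IAO charge, at B3LYP-D3(BJ)/def2-SVP, in e at the reactant end of the path, the transition state, the product end: Ha 0.02, 0.19, 0.09; Hb -0.02, -0.09, 0.07; C7 0.38, 0.27, 0.25; C3 0.09, 0.06, 0.02.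

C7 is the carbonyl carbon of the ring, doubly bonded to oxygen and placed between the two dimethyl-bearing carbons. By the computed charges, the largest shift toward negative charge among the named atoms on the way to the transition state is C7's: 0.11 e.

Ha is the hydrogen atom that passes from dihydrogen to C3 and becomes the single hydrogen on the central carbon of the isopropyl group. Along the path, among the named atoms Ha has become more positive by 0.17 e on the way to the transition state, more than any other.

The Wiberg orders of an atom's own changing bonds, summed at the reactant end of the path, then at the transition state, then at the product end: C7 (C7-Hb and C3-C7): 0.92, 0.69, 0.90, with its lowest value at the transition state; Ha (C3-Ha and Ha-Hb): 0.99, 0.47, 0.92, with its lowest value at the transition state.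

The four reacting atoms, C3, C7, Hb and Ha, form a ring of four atoms at the transition state, and for this passage the calculation gives a barrier of 68.4 kcal/mol in electronic energy above the separated molecules at ωB97M-V/def2-TZVP//B3LYP-D3(BJ)/def2-SVP in the gas phase.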